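In `CC(C)(C)[S@@:4](=[O:9])[S:6][CH2:1]c1c(F)c(F)c(F)c(F)c1F>>CC(C)(C)[S:4][OH:9].Fc1c(F)c(F)c([CH:1]=[S:6])c(F)c1F` the bond to be made is H1-O9, and the bonds to be broken are H1-C1 and S6-S4. The step drawn here, read from left to right, is a syn elimination of a thiosulfinate over five centres, giving a thiocarbonyl compound and a sulfenic acid.

What stands on the left? One molecule, the thiosulfinate. S4 carries a tert-butyl group, a double bond to O9 and a single bond to S6. S6 is joined in turn to C1, a methylene carbon that bears H1, a second hydrogen and a pentafluorophenyl group. S4 is drawn with a defined configuration.

Where does the hydrogen go? H1 passes from C1 to O9. At the transition state the reacting atoms form a ring of five: H1, C1, S6, S4 and O9.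

What becomes of the two bonds between heavy atoms that neither form nor break? C1-S6 rises to a double bond. S4-O9 drops to a single bond.

What stands on the right? Two separate molecules, one from each end of the broken S6-S4 link. The sulfenic acid holds S4 and O9: S4 has single bonds to the tert-butyl group and to O9, and O9 carries the former H1. S4 is drawn with no configuration on this side. The thiocarbonyl compound holds C1 and S6: C1 carries the second hydrogen and the pentafluorophenyl group, and S6 is a terminal atom with C1 as its one partner.

Both levels are run on one set of geometries, from B3LYP-D3(BJ)/def2-SVP; electronic energies in the gas phase are used throughout; each reaction energy is taken between the separate, relaxed molecules of the two sides. This step's reaction energy reads 10.2 kcal/mol at B3LYP/def2-SVP and 18.8 kcal/mol at B3LYP-D3(BJ)/def2-SVP; that is a shift of +8.6 kcal/mol. Within the class, over 96 counted steps, the median shift is +7.7 kcal/mol, with eight of ten between +6.2 kcal/mol and +8.9 kcal/mol; this step is among those counted and lies inside that span. As to a further step of the class, add 7.7 kcal/mol to its reaction energy at B3LYP/def2-SVP to estimate the one at B3LYP-D3(BJ)/def2-SVP, usually to within 1.5 kcal/mol, as far as that span reaches from the median; what the margin covers is the shift's spread among the counted steps, not the error of either level. For this step the rule yields 10.2 kcal/mol plus 7.7 kcal/mol, that is 17.9 kcal/mol, where B3LYP-D3(BJ)/def2-SVP gives 18.8 kcal/mol, 0.9 kcal/mol away, inside the margin; if the 7.7 kcal/mol is left out, the gap comes to 8.6 kcal/mol.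

How often such an estimate holds was counted on some computed cases of the class; for further cases it may hold less often.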